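I read the groups first. The step as drawn: `N#Cc1cccc([C@@:9]23[CH:7]=[CH:10][C@@H:2]([CH:1]=[CH:6]2)[CH2:11][CH2:8]3)c1>>N#Cc1cccc(-[c:9]2[cH:7][cH:10][cH:2][cH:1][cH:6]2)c1.[CH2:11]=[CH2:8]`. C9 is a bridgehead carbon, and it bears the aryl ring. The cyano group stands meta on that ring. C2 is the other bridgehead, and it bears a hydrogen. C6 and C7 sit next to C9. C1 and C10 sit next to C2. C8 and C11 form the two-carbon bridge between the bridgeheads. I commit to the drawn changes: C9-C8 breaks, C2-C11 breaks, and C11-C8 rises to a double bond. The six carbons left behind form a new benzene ring, still joined to the cyanophenyl ring at C9.

As drawn, from left to right, this step is a retro-Diels-Alder loss of an alkene from a bicyclooctadiene to an arene.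

What would one expect from these structures alone? The forecaster reasoned that the new arene would pay off only in the product. It expected an early transition state on that account. The forecaster argued that the aryl ring at C9 could delocalize the partial radical or cationic character from a break of C9-C8. It reasoned that C2 would have only the diene terminus for that job. It concluded that C9-C8 should change before C2-C11. The forecaster pictured one continuous stage with no intermediate. It guessed a barrier from the same payoff of the new arene.

I stop there and follow the path. For the bonds, the charges are IAO charges and the bond orders are of Wiberg's kind, in the IAO basis. For the energies, barriers are counted from the minimum at the reactant end of the path; unless something else is named they are given in electronic energy, in the gas phase, at B3LYP-D3(BJ)/def2-SVP.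

The two bonds to watch are C9-C8 and C2-C11. At 3% of the stretch of the path in which the bonds change the electronic energy at B3LYP-D3(BJ)/def2-SVP in the gas phase is 6.2 kcal/mol above the minimum at the reactant end of the path, with C9-C8 at 1.78 Å (bond order 0.84), C2-C11 at 1.63 Å (0.91).

I go on to the top of the climb. Where does the transition state lie? The transition state comes at 43% of the stretch of the path in which the bonds change. The blind forecast that the transition state would be early does not hold: judged by how far the bond changes have come, the transition state is central.

How high is that point? The calculation gives a barrier of 25.6 kcal/mol in electronic energy above the minimum at the reactant end of the path at B3LYP-D3(BJ)/def2-SVP in the gas phase. Beside it stands a barrier of 32.9 kcal/mol in electronic energy above the minimum at the reactant end of the path at ωB97M-V/def2-TZVP//B3LYP-D3(BJ)/def2-SVP in the gas phase. On the height, the blind forecast of 36.0 kcal/mol for the barrier in electronic energy above the minimum at the reactant end of the path at B3LYP-D3(BJ)/def2-SVP in the gas phase was 10.4 kcal/mol too high.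

Do C9-C8 and C2-C11 change together or one after the other? C9-C8 reaches half of its change at 42% of the stretch of the path in which the bonds change, and C2-C11 reaches half of its change at 46% of that stretch. The blind forecast that C9-C8 would change before C2-C11 along the path stays open: the calculation does not settle it.

How many stages does the path have? The forecast that the path would run in one stage holds: the path runs in one stage.

One point remains. I keep my eye on C9-C8 and C2-C11. At 99% of the stretch of the path in which the bonds change the electronic energy at B3LYP-D3(BJ)/def2-SVP in the gas phase is 3.1 kcal/mol above the minimum at the reactant end of the path, with C9-C8 at 2.63 Å (bond order 0.05), C2-C11 at 2.60 Å (0.05). At 99% of that stretch the path is not yet at its end: the energy there lies 15.4 kcal/mol above the minimum at the product end of the path. The whole step has a -12.3 kcal/mol reaction energy in electronic energy between the minima at the two ends of the path at B3LYP-D3(BJ)/def2-SVP in the gas phase.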